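What could the forecaster see? It saw the drawn structures and the bonds that change. It saw no computed number. I start from the same place and read the drawing.

`c1[c:1]([cH:6][c:7](c(C(C)C)c1)OCc1cn(-c2ccccc2)nn1)C.[CH3:8]>>c1c(cccc1)-n1cc(CO[C:7]2C(C(C)C)=CC=[C:1]([C@H:6]2[CH3:8])C)nn1`

The drawing shows an addition of a small carbon radical to a carbon of a six-membered aromatic ring.

I go through the labels. C6 is a ring carbon that carries a hydrogen. It sits between C1 and C7. C1 carries a methyl group. C7 carries the ether oxygen, and that oxygen leads through a methylene to a triazole ring with a phenyl group on it. An isopropyl group stands on the ring carbon next to C7. C8 is the carbon of the methyl radical.

Now the changes. One bond forms, C6-C8. C6 keeps its hydrogen. In the drawn product, C7-C6 and C1-C6 are single bonds. The unpaired electron is drawn on C7.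

Now the forecaster's reasoning. The forecaster reasoned that the new carbon-carbon bond should repay the lost ring stabilisation. It expected the unpaired electron to spread over the ring. It expected the step to release energy. The forecaster thought the barrier would mostly reflect the cost of disturbing the ring's pi system. It expected the groups on C1 and C7 to stabilise the developing radical. That should lower the barrier slightly. The forecaster judged that polar effects would give little help. It reasoned that an exothermic step should have an early transition state. It expected the forming C6-C8 bond to be long there. The forecaster concluded with one figure for the barrier and one for that length.

I add no guess of my own. I turn to the calculation, and numbers mean gas-phase electronic energy, measured from the separated molecules. OrbMol v2 (a neural network potential) gave energies and geometries.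

What is the energy balance of the step? The two sides show a -15.5 kcal/mol reaction energy between the isolated, relaxed molecules of both sides.

How high is the barrier? This addition has a barrier that comes to 7.8 kcal/mol. The blind forecast of 8.0 kcal/mol for the barrier proved 0.2 kcal/mol too high. The path started from a single initial conformer.

Next, the ring around C6. The optimised structures give C7-C6 of length 1.39 Å at the reactant end of the path, C7-C6 at 1.41 Å in the transition structure and C7-C6 at 1.50 Å in the path's last minimum. The other ring bond reads the same way in form, with a C1-C6 separation of 1.40 Å at the path's start, C1-C6 at 1.42 Å at the saddle point and C1-C6 at 1.50 Å at the path's end.

Then the new bond. In the calculation I find C6-C8 of length 1.55 Å at the product end. Beside it stands C6-C8 at 2.17 Å at the saddle. The forecast of 2.29 Å for C6-C8 proved 0.12 Å too long. The potential aims to copy ωB97M-V with def2-TZVPD. To match DFT on like steps, the energy of the separated reactants was raised by four tenths of a kcal/mol.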